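Let us begin with what the forecaster has on the board: the structures, the bonds that change, the level, the medium and the question asked. It has no charges, no orbital energies, no lengths and no number of any kind from the calculation. What it can see is this: `CC[C:3]#[N+:4][CH2-:9].CC[C:1]#[CH:5]>>CC[C:3]1=[N:4][CH2:9][CH:5]=[C:1]1CC`.

The step drawn here, read from left to right, is a 1,3-dipolar cycloaddition of a nitrile ylide to an alkyne.

Partner A is `[CH2-:9][N+:4]#[C:3]CC`, which bears C3, N4 and C9, and partner B is `[CH:5]#[C:1]CC`, which bears C1 and C5. Let us read the drawing slowly. In partner A, C3 carries an ethyl group and is triple-bonded to N4, which bears the formal positive charge. N4 is joined to C9, a methylene carbon with the formal negative charge. In partner B, C1 carries an ethyl group and C5 carries a hydrogen. The new bonds are C3-C1 and C9-C5. The product is a five-membered ring.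

Now we follow the forecaster's reasoning from those structures. The forecaster reasoned that the negative charge and the largest occupied-orbital amplitude would reside on C9, but it was probably mistaken about the amplitude, which in a simple nitrile ylide is usually largest on the nitrile carbon, C3. It thought of partner B as an unactivated alkyne. The forecaster reasoned that the filled orbital of partner A would push into the empty orbital of partner B. It reasoned that the ethyl group on C1 would release electrons and leave the larger empty-orbital coefficient on C5, but it probably had the ends reversed, since such release tends to leave that coefficient on C1. On those premises, the forecaster expected that push to be strongest where C9 meets C5. The C9-C5 bond should therefore be much more developed at the transition state than C3-C1. The forecaster concluded that C9-C5 would be clearly the shorter of the two at the saddle point, with C3-C1 considerably longer. The forecaster judged that the transition state would be early because the step should be strongly exergonic and the bonds still long at the saddle point. The forecaster reasoned that a nitrile ylide would react readily, and it expected the entropy of bringing two molecules together to make up the main part of the free-energy barrier.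

Now we turn to the calculation and stand at the saddle point, which carries a single imaginary frequency of 342i cm-1. Let us write the two forming distances on the board, one at a time. At the nitrile end, the optimised structure has a C3-C1 distance of 2.45 Å at the transition state. The forecast of 2.52 Å for C3-C1 turned out 0.07 Å too long, which counts as a hit. At the methylene end, the computed structure has a C9-C5 distance of 2.51 Å. The forecast of 2.20 Å for C9-C5 turned out 0.31 Å too short. Side by side, C9-C5 at the transition state, 2.51 Å, is longer than C3-C1, 2.45 Å. The forecast that C9-C5 would be clearly the shorter of the two does not hold. For scale, we write the product's values next to them: a C3-C1 distance of 1.49 Å at the product end of the path and a C9-C5 distance of 1.50 Å. In the motion across the saddle point, of the stretching of the two forming bonds in the imaginary mode, C9-C5 makes up 71%.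

Distances alone give us no scale for bonding, so we need a second one. For what comes next, the bond orders are of Wiberg's kind, in the IAO basis and the charges are IAO charges, at B3LYP-D3(BJ)/def2-SVP. At the saddle point we find C3-C1 with a bond order of 0.20 at the transition state and C9-C5 with a bond order of 0.21. Within the partners themselves, the same structure has C1-C5 with a bond order of 2.65 and C9-N4 with a bond order of 1.46. Now how far have the forming bonds come? C3-C1 stands at 19% of its change in bond order, and C9-C5 stands at 20% of its change in bond order. C9-C5 and C3-C1 are about equally far along at the transition state. Along the path the bonds change in one stage. On average the two forming bonds stand at 19% of their change in bond order at the transition state. On the look of the saddle point as a whole, the blind forecast that the transition state would be early holds: this is an early transition state.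

That leaves the energies, so we start a fresh column on the board. Here the level is ωB97M-V/def2-TZVP//B3LYP-D3(BJ)/def2-SVP in the gas phase, energies are told in free energy (harmonic, 1 M) and a barrier is measured from the separated molecules, save where something else is named. Between the two ends of the step lies a -79.0 kcal/mol reaction energy in free energy (harmonic, 1 M) between the separate, relaxed molecules of the two sides at ωB97M-V/def2-TZVP//B3LYP-D3(BJ)/def2-SVP in the gas phase. Let us split the climb into the cost of distorting each partner and the interaction that pays against it. The electronic distortion energy of partner B at B3LYP-D3(BJ)/def2-SVP in the gas phase, 6.3 kcal/mol, is smaller than that of partner A, 9.7 kcal/mol. Between the partners we have an electronic interaction energy of -9.9 kcal/mol between the two distorted partners at the transition state at B3LYP-D3(BJ)/def2-SVP in the gas phase. The 9.7 kcal/mol of electronic energy to distort partner A, the 6.3 kcal/mol of electronic energy to distort partner B and the electronic interaction energy of -9.9 kcal/mol between them add up to the barrier of 6.1 kcal/mol in electronic energy above the separated molecules at B3LYP-D3(BJ)/def2-SVP in the gas phase. For the climb from the separated molecules, the calculation arrives at a barrier that comes to 18.7 kcal/mol in free energy (harmonic, 1 M) above the separated molecules at ωB97M-V/def2-TZVP//B3LYP-D3(BJ)/def2-SVP in the gas phase. The blind forecast of 22.0 kcal/mol for the barrier in free energy (harmonic, 1 M) above the separated molecules at ωB97M-V/def2-TZVP//B3LYP-D3(BJ)/def2-SVP in the gas phase turned out 3.3 kcal/mol too high.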